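The forecaster's first look went to the two ends of one chain: `CCC(=O)[C:4](COC/[CH:8]=[CH:2]/[CH:9]=[CH2:7])=[CH2:5]>>CCC(=O)[C@@:4]12COC[C@@H:8]1[CH:2]=[CH:9][CH2:7][CH2:5]2`.

The step drawn here, read from left to right, is an intramolecular Diels-Alder reaction.

The chain holds a diene, C8, C2, C9 and C7, at one end. At the other end stands the double bond C5-C4, with the ketone on C4. An ether link of three atoms joins C4 to C8. Two bonds form, C7-C5 and C8-C4. C9-C2 rises to a double bond. C7-C9 drops to a single bond, and so do C2-C8 and C5-C4. The drawn product has a six-membered carbon ring fused to a five-membered ring that holds the ether oxygen, and C4 ends up with four carbon neighbours, one of them the carbonyl carbon of the propanoyl group.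

The forecaster reasoned that the ketone would make C5 the electrophilic end of its double bond. It expected C7 at the open end of the diene to reach for C5. The forecaster concluded that C7-C5 should be the more advanced bond at the transition state and that C8-C4 should stay longer. The forecaster argued that the ether link would keep the two partners close to each other. It expected the lowest reactant minimum to have an extended diene, so some cost of turning it should be folded into the barrier. The ketone on the double bond should ease the climb as well. The forecaster judged that the reaction should give off a great deal of energy, so the transition state should lie early and both forming bonds should still be long.

Now to the calculation. The path runs in one stage. The ring fusion at the saddle point is cis, and the carbonyl group on C4 is s-cis, with its oxygen on the same side of its bond to C4 as C5-C4.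

For the energies, barriers are counted from the reactant at its lowest located minimum; unless something else is named they are given in electronic energy, in the gas phase, at PBE0-D3(BJ)/def2-TZVP//B3LYP-D3(BJ)/def2-SVP. The climb to the saddle point comes out as a 16.4 kcal/mol barrier in electronic energy above the reactant at its lowest located minimum at PBE0-D3(BJ)/def2-TZVP//B3LYP-D3(BJ)/def2-SVP in the gas phase. The blind forecast of 22.0 kcal/mol for the barrier in electronic energy above the reactant at its lowest located minimum at PBE0-D3(BJ)/def2-TZVP//B3LYP-D3(BJ)/def2-SVP in the gas phase lies 5.6 kcal/mol over the calculated value. For the step from end to end, the calculation gives a reaction energy of -40.4 kcal/mol in electronic energy between the separate, relaxed molecules of the two sides at PBE0-D3(BJ)/def2-TZVP//B3LYP-D3(BJ)/def2-SVP in the gas phase.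

Next comes the geometry of the two new bonds. The optimised saddle point has a C7-C5 distance of 2.12 Å at the transition state. The forecast of 2.18 Å for C7-C5 is 0.06 Å longer than the calculated value and counts as a hit. The finished ring has a C7-C5 distance of 1.53 Å at the product end of the path.

The second new bond comes next, with a C8-C4 distance of 2.41 Å at the transition state. The forecast of 2.42 Å for C8-C4 is 0.01 Å longer than the calculated value and counts as a hit. The finished ring has a C8-C4 distance of 1.57 Å at the product end of the path. Side by side, C8-C4 at the transition state, 2.41 Å, is longer than C7-C5, 2.12 Å.

Distances are one measure of a forming bond, and bond orders are another. Here, by bond order is meant the Wiberg bond order in the IAO basis, by charge the IAO charge, at B3LYP-D3(BJ)/def2-SVP. The computed structure carries a bond order of 0.43 for C7-C5 at the transition state and a bond order of 0.24 for C8-C4. Measured against the finished bonds, C7-C5 has covered 42% of the way to its product bond order, and C8-C4 has covered 25% of the way to its product bond order.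

The old diene and the old double bond can be read the same way. The diene's centre has a bond order of 1.36 for C9-C2, and its far end has a bond order of 1.47 for C7-C9. The two remaining bonds show a bond order of 1.54 for C2-C8 and a bond order of 1.45 for C5-C4.

That leaves the place of the saddle point along the path. On average the two forming bonds stand at 34% of their change in bond order. The blind forecast that the transition state would be early holds: the transition state is early.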